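`c1cc([CH2:8]/[CH:1]=[CH:4]\[CH:3]=[CH2:7])ccn1`

A pyridine ring sits at one end of this molecule, and at the ring position opposite the nitrogen it carries a methylene carbon, C8; the reaction as drawn is `c1cc([CH2:8]/[CH:1]=[CH:4]\[CH:3]=[CH2:7])ccn1>>c1cc(/[CH:8]=[CH:1]/[CH:4]=[CH:3]\[CH3:7])ccn1`. The step drawn here, read from left to right, is a [1,5]-sigmatropic hydrogen shift.

C8 bears the ring, two hydrogens, one of them named H8, and the chain carbon C1. From there an open chain of five carbons runs C8, C1, C4, C3, C7. C1 and C4 share a double bond, drawn cis, with C8 and C3 on the same side of it. A single bond joins C4 to C3, and C3 and C7 share the second double bond, which ends the chain in a terminal methylene. The reactant is thus a diene, separated from the ring by the saturated carbon C8. C1, C4 and C3 each bear one hydrogen and no other group, and C7 bears two hydrogens. The ring on C8 is the only substituent on the reacting chain. The pyridine has six ring atoms, five carbons and one nitrogen, and none of its bonds changes as drawn.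

Two bonds change outright: H8-C8 breaks and H8-C7 forms. The other four changes lie along the chain. C1-C4 drops to a single bond, C3-C7 drops to a single bond, C8-C1 rises to a double bond and C4-C3 rises to a double bond.

The product has a methyl group at C7, which now bears three hydrogens, and C8 now bears the ring and one hydrogen. The new double bond C8-C1 is drawn trans, with the ring and C4 on opposite sides, and the new double bond C4-C3 is drawn cis, with C1 and C7 on the same side.

B3LYP-D3(BJ)/def2-SVP, gas phase, for energies, geometries and harmonic frequencies alike; in this class one molecule passes through the saddle point, and both barriers count from the reactant at its lowest located minimum. Vibrations keep half a quantum each even at absolute zero: the zero-point energy; its change on the way to the saddle point goes into the barrier. 31.0 kcal/mol in electronic energy, 28.2 kcal/mol with zero-point energy: a correction of -2.8 kcal/mol. 610 reactions counted for the class: a median correction of -3.0 kcal/mol, four in five between -3.5 kcal/mol and -2.4 kcal/mol. Taking 3.0 kcal/mol off the electronic barrier of each of these reactions gave the one with zero-point energy to within 0.6 kcal/mol in at least four cases in five: the margin to keep. What the median correction gives here, 28.0 kcal/mol, misses the computed 28.2 kcal/mol by 0.2 kcal/mol: inside the margin.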